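What can someone say about this step from the drawn structures alone, and how close does that come to the calculation?

The forecaster saw the structures, the bonds that change, the level and the medium, and it saw no energy, length or charge from the calculation. The drawing it had was this: `CN(C)C(=O)[CH:7]=[N+:8]=[N-:3].CCOC[C:6]#[CH:2]>>CCOC[C:6]1=[CH:2][C@@H:7](C(=O)N(C)C)[N:8]=[N:3]1`. The step drawn here, read from left to right, is a 1,3-dipolar cycloaddition of a diazo compound to an alkyne. Partner A is `CN(C)C(=O)[CH:7]=[N+:8]=[N-:3]`, which bears N3, C7 and N8, and partner B is `[CH:2]#[C:6]COCC`, which bears C2 and C6. C7 carries the dimethylamide group, C6 carries the ethoxymethyl group, and C2 carries one hydrogen. Two bonds form, C7-C2 and N3-C6, and they close a five-membered ring.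

From these structures the forecaster mistakenly reasoned that the amide group would make C7 the electrophilic end of the dipole, though the diazo carbon in fact remains the nucleophilic end. It expected C2, the terminal carbon, to be the more accessible end of the alkyne. The forecaster concluded that C7-C2 would be the shorter forming bond at the transition state and that N3-C6 would be the longer one, with its nitrogen approaching a substituted carbon. The forecaster reasoned that the amide would damp the dipole and that the alkyne would be unactivated. It thought these two features should set the barrier above the preformed complex. The forecaster pictured both forming bonds as still long at the transition state and the pi bonds as partly disrupted. It concluded that the transition state would be central, roughly midway along the path.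

Now to the calculation. The saddle point carries a single imaginary frequency of 458i cm-1, and along the path the bonds change in one stage. The optimised structure has C7-C2 measuring 2.19 Å at the transition state. The forecast of 2.25 Å for C7-C2 was 0.06 Å too long, which counts as a hit. On the nitrogen side, the geometry has N3-C6 measuring 2.35 Å. The forecast of 2.55 Å for N3-C6 was 0.20 Å too long. The finished ring has C7-C2 measuring 1.49 Å at the product end of the path and N3-C6 measuring 1.43 Å.

To judge how far these bonds have come, we need a scale: bond orders are Wiberg bond orders in the IAO basis and charges are IAO charges, at B3LYP-D3(BJ)/def2-SVP. The new bonds appear as C7-C2 with a bond order of 0.33 at the transition state and N3-C6 with a bond order of 0.25. The bonds inherited from the partners stand as C7-N8 with a bond order of 1.28, C2-C6 with a bond order of 2.53 and N8-N3 with a bond order of 2.29. C7-C2 stands at 31% of its change in bond order, and N3-C6 stands at 22% of its change in bond order. On average the two forming bonds stand at 27% of their change in bond order. The calculation assigns the step a synchronicity of 0.82 at the transition state. The blind forecast that the transition state would be central does not hold: this is an early transition state.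

Next come the frontier orbitals. The gap from the HOMO of partner B to the LUMO of partner A at B3LYP-D3(BJ)/def2-SVP, 5.3 eV, is smaller than the gap from the HOMO of partner A to the LUMO of partner B at B3LYP-D3(BJ)/def2-SVP, 7.1 eV. Across the forming ring, partner A has given up 0.08 e of charge at the transition state, and partner B has taken up 0.08 e of charge at the transition state.

The energy spent on reshaping the partners is the next question. The level is ωB97M-V/def2-TZVP//B3LYP-D3(BJ)/def2-SVP in the gas phase, the energies are given in electronic energy and a barrier is counted from the complex of the two partners, unless something else is named. The electronic distortion energy of partner A at B3LYP-D3(BJ)/def2-SVP in the gas phase, 21.1 kcal/mol, is larger than that of partner B, 9.4 kcal/mol. The 21.1 kcal/mol of electronic energy to distort partner A, the 9.4 kcal/mol of electronic energy to distort partner B and the electronic interaction energy of -15.5 kcal/mol between them add up to the barrier of 15.0 kcal/mol in electronic energy above the separated molecules at B3LYP-D3(BJ)/def2-SVP in the gas phase.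

The ring closure as a whole comes out with a -50.2 kcal/mol reaction energy at ωB97M-V/def2-TZVP//B3LYP-D3(BJ)/def2-SVP in the gas phase, in electronic energy, between the minima at the two ends of the path. The height of the step itself comes out as a barrier of 19.5 kcal/mol at ωB97M-V/def2-TZVP//B3LYP-D3(BJ)/def2-SVP in the gas phase, in electronic energy, above the complex of the two partners. The blind forecast of 18.0 kcal/mol for the barrier in electronic energy above the complex of the two partners at ωB97M-V/def2-TZVP//B3LYP-D3(BJ)/def2-SVP in the gas phase was 1.5 kcal/mol too low, which counts as a hit.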